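The reaction `C[S@@:8](=[O:2])[C@:9](C)(c1ccccc1)[CH3:7]>>C[S:8][OH:2].C[C:9](c1ccccc1)=[CH2:7]` requires one bond to be made, H7-O2, and two to be broken, H7-C7 and C9-S8. The step drawn here, read from left to right, is a sulfoxide syn elimination. The reactant `C[S@@](=O)C(C)(C)c1ccccc1` is a single molecule built around the sulfur S8, which carries a methyl group, the doubly bonded oxygen O2 and the carbon C9. C9 is a quaternary carbon: besides S8 it bears a phenyl ring and two methyl groups. One of those methyl groups is the labelled one, with C7 as its carbon and H7 as one of its three hydrogens. The atoms that must meet are linked through the chain O2, S8, C9, C7, H7. Loss of C9-S8 splits the reactant in two. One product is methanesulfenic acid `C[S:8][OH:2]`, in which O2 now bears the former H7 and the sulfur-oxygen bond is drawn single. In the other, alpha-methylstyrene `[CH2:7]=[C:9](C)c1ccccc1`, C7-C9 rises to a double bond; C7 is now a methylene end, and C9 carries the phenyl ring and the remaining methyl group. Gas phase, electronic energies, barriers from the reactant at its lowest located minimum; the geometries come from B3LYP-D3(BJ)/def2-SVP. From M06-2X/def2-TZVP to ωB97M-V/def2-TZVP this step's barrier goes from 32.8 kcal/mol to 34.3 kcal/mol: by +1.5 kcal/mol. The class's own record, 65 steps computed alike: a median move of +1.6 kcal/mol, eight of ten from +1.2 kcal/mol to +1.8 kcal/mol: this step lies inside that span. Take the barrier at M06-2X/def2-TZVP of a next step computed alike and add the median of its class; the barrier at ωB97M-V/def2-TZVP should lie within 0.4 kcal/mol of that: of the steps counted, eight of ten or more bear that out. If nothing is added, this step's barrier at M06-2X/def2-TZVP is 1.5 kcal/mol off the one at ωB97M-V/def2-TZVP; the sum with the median, 34.4 kcal/mol, is 0.1 kcal/mol off, within the allowance. This step belongs to the 65 steps counted.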